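Note to self: start with the groups at the reacting atoms in `C[C:5](=[O:9])[C:7](C1OCCO1)=[C:3]=[O:10].FC(F)(F)[CH:6]=[O:1]>>C[C:5]1=[C:7](C2OCCO2)[C:3](=[O:10])[O:1][C@@H:6](C(F)(F)F)[O:9]1`. The step drawn here, read from left to right, is a [4+2] cycloaddition of an alpha-oxoketene with a carbonyl compound to a 1,3-dioxin-4-one. One molecule on the left is the alpha-oxoketene. C5 is the carbonyl carbon of an acetyl group, double-bonded to O9 and carrying a methyl group. C5 is attached to C7, which also carries a dioxolane, a five-membered ring with two oxygens, joined through the carbon between those oxygens. C7 is double-bonded to C3, and C3 is double-bonded to O10: that is the ketene unit. The other molecule on the left is trifluoroacetaldehyde, with C6 double-bonded to O1 and carrying one hydrogen and a trifluoromethyl group. The right side is a single molecule, built on a six-membered ring of C5, C7, C3, O1, C6 and O9. Two bonds form: O9-C6 and C3-O1. No pair of atoms bonded on the left comes apart on the right; what goes is double bonds. O9-C5 drops to a single bond, C7-C3 drops to a single bond, and C6-O1 drops to a single bond. C5-C7 rises to a double bond. On the right, C3 is the carbonyl carbon of a cyclic ester, with O10 as its carbonyl oxygen and O1 as the ring oxygen. C6 now stands between O1 and O9 as an acetal carbon with four different substituents, and the drawing fixes one configuration there. A reaction energy is the difference between the separate, relaxed molecules of the two sides; all energies are electronic energies in the gas phase; only the level of the energy changes: the geometries are those of B3LYP-D3(BJ)/def2-SVP. From B3LYP/def2-SVP to B3LYP-D3(BJ)/def2-SVP this step's reaction energy goes from -28.9 kcal/mol to -34.7 kcal/mol; the shift is -5.8 kcal/mol. Over 473 counted steps of this class, the median shift is -6.1 kcal/mol, with eight of ten between -7.6 kcal/mol and -4.3 kcal/mol; among those counted, this step lies inside that span. On a further step of the class, take 6.1 kcal/mol off the value at B3LYP/def2-SVP, and the result estimates its reaction energy at B3LYP-D3(BJ)/def2-SVP, give or take 1.8 kcal/mol (how far the span above reaches from its median); the margin tells how well the one level can stand in for the other in this class, not how accurate either is. For this step the rule yields -28.9 kcal/mol less 6.1 kcal/mol, that is -35.0 kcal/mol; at B3LYP-D3(BJ)/def2-SVP the calculation gives -34.7 kcal/mol, 0.3 kcal/mol away, inside the margin.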